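`C[Si](C)(C)C[C:1]1=[CH:2][CH:3]=[CH:9][C@H:6]1[SiH3:8]`

Look at the ring before anything else. You have five ring carbons, and C6 is the one saturated carbon among them: it carries a silyl group and a hydrogen. Its neighbour C1 is a double-bond carbon and carries a trimethylsilylmethyl group. C2, C3 and C9 each carry one hydrogen. Here is the step as drawn: `C[Si](C)(C)C[C:1]1=[CH:2][CH:3]=[CH:9][C@H:6]1[SiH3:8]>>C[Si](C)(C)C[C@:1]1([SiH3:8])[CH:2]=[CH:3][CH:9]=[CH:6]1`.

What changes? Si8-C1 forms and Si8-C6 breaks. C6-C9 rises to a double bond, and C2-C3 rises to a double bond. C1-C2 drops to a single bond, and C3-C9 drops to a single bond. As drawn, from left to right, this step is a [1,5]-sigmatropic shift of a silyl group around a cyclopentadiene ring.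

What would you expect from these structures alone? Take the barrier. The forecaster pictured silicon bridging C6 and C1 in the transition state. The forecaster reasoned that large, polarizable silicon should shift with ease. The forecaster expected the group on C1 to hinder the arrival of silicon and to push the barrier up.

Now take the two ends of the step. The forecaster argued that an alkyl group on a double bond should be stabilizing and that the product would lose this. It reasoned that two large silicon-bearing groups on one tetrahedral carbon should add a penalty. It expected some offset from having those two groups together on one carbon, but it still expected the product to lie above the reactant.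

So how high is the barrier? You need a convention before you can answer. Unless something else is named, an energy here is an electronic energy at ωB97M-V/def2-TZVP on geometries from B3LYP-D3(BJ)/def2-SVP in the gas phase, and a barrier is counted from the reactant at its lowest located minimum. The passage of silicon from C6 to C1 costs a 13.2 kcal/mol barrier in electronic energy above the reactant at its lowest located minimum at ωB97M-V/def2-TZVP//B3LYP-D3(BJ)/def2-SVP in the gas phase. The blind forecast of 16.0 kcal/mol for the barrier in electronic energy above the reactant at its lowest located minimum at ωB97M-V/def2-TZVP//B3LYP-D3(BJ)/def2-SVP in the gas phase came out 2.8 kcal/mol too high.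

What happens if you keep the geometries and change the level? On the geometries optimised at B3LYP-D3(BJ)/def2-SVP, the saddle point's and those of the minima on both sides, the barrier in electronic energy above the reactant at its lowest located minimum in the gas phase comes to 14.9 kcal/mol at B3LYP-D3(BJ)/def2-SVP, 15.0 kcal/mol at B3LYP-D3(BJ)/def2-TZVP, 12.7 kcal/mol at M06-2X/6-311+G(d,p), 12.2 kcal/mol at PBE0-D3(BJ)/def2-TZVP and 13.2 kcal/mol at ωB97M-V/def2-TZVP. Now take the level of the geometries as your reference. Set against B3LYP-D3(BJ)/def2-SVP, B3LYP-D3(BJ)/def2-TZVP//B3LYP-D3(BJ)/def2-SVP moves the barrier, counted from the reactant at its lowest located minimum, by 0.0 kcal/mol, which counts as about the same, both in electronic energy in the gas phase. Set against B3LYP-D3(BJ)/def2-SVP, M06-2X/6-311+G(d,p)//B3LYP-D3(BJ)/def2-SVP lowers the barrier, counted from the reactant at its lowest located minimum, by 2.3 kcal/mol, both in electronic energy in the gas phase. Set against B3LYP-D3(BJ)/def2-SVP, PBE0-D3(BJ)/def2-TZVP//B3LYP-D3(BJ)/def2-SVP lowers the barrier, counted from the reactant at its lowest located minimum, by 2.7 kcal/mol, both in electronic energy in the gas phase.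

And if you surround the molecule with a continuum? Going from the gas phase to a conductor-like polarizable continuum model of acetonitrile at B3LYP-D3(BJ)/def2-SVP, in electronic energy, moves the barrier, counted from the reactant at its lowest located minimum, by 0.0 kcal/mol, which counts as about the same. Going from the gas phase to the SMD (solvation model based on density) continuum model of acetonitrile at B3LYP-D3(BJ)/def2-SVP, in electronic energy, moves the barrier, counted from the reactant at its lowest located minimum, by 0.0 kcal/mol, which counts as about the same. Going from the gas phase to a conductor-like polarizable continuum model of toluene at B3LYP-D3(BJ)/def2-SVP, in electronic energy, moves the barrier, counted from the reactant at its lowest located minimum, by 0.0 kcal/mol, which counts as about the same. Going from the gas phase to the SMD (solvation model based on density) continuum model of toluene at B3LYP-D3(BJ)/def2-SVP, in electronic energy, moves the barrier, counted from the reactant at its lowest located minimum, by 0.1 kcal/mol, which counts as about the same.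

Where does the step lead? The path ends with a 4.3 kcal/mol reaction energy in electronic energy between the minima at the two ends of the path at ωB97M-V/def2-TZVP//B3LYP-D3(BJ)/def2-SVP in the gas phase. The calculation also has a 4.5 kcal/mol reaction energy in electronic energy between the minima at the two ends of the path at B3LYP-D3(BJ)/def2-SVP in the gas phase. The step likewise shows a 4.3 kcal/mol reaction energy in electronic energy between the separate, relaxed molecules of the two sides at ωB97M-V/def2-TZVP//B3LYP-D3(BJ)/def2-SVP in the gas phase. The blind forecast of 3.0 kcal/mol for the reaction energy in electronic energy between the separate, relaxed molecules of the two sides at ωB97M-V/def2-TZVP//B3LYP-D3(BJ)/def2-SVP in the gas phase came out 1.3 kcal/mol too low, which counts as a hit.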